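`[C@H:1]1([C:2](=O)NCC#Cc2cc(c(N3CCN(C)CC3)cc2)NC(=O)c2c(c(C)c(c(c2)N)F)Cl)[CH2:7][CH2:8][C@@H:9]([OH:4])[CH2:5][CH2:6]1`

A: The groups beside the moving ring are an amide, with its carbonyl carbon C2 on C1, and a hydroxyl, with its oxygen O4 on C9. Beyond the amide nitrogen, a methylene and an alkyne lead to an aromatic ring that carries a methylpiperazine and another amide. Here is the whole molecule: `[C@H:1]1([C:2](=O)NCC#Cc2cc(c(N3CCN(C)CC3)cc2)NC(=O)c2c(c(C)c(c(c2)N)F)Cl)[CH2:7][CH2:8][C@@H:9]([OH:4])[CH2:5][CH2:6]1`

B: What moves?

A: The saturated carbon ring C1-C7-C8-C9-C5-C6 moves. The motion is a cyclohexane ring passing out of its chair.

B: How do the groups on C1 and C9 stand at the start?

A: In the chair, C2 on C1 is equatorial and O4 on C9 is axial. Whether this chair is the lower of the two was not computed.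

B: Where do the geometries come from?

A: Energies and geometries were obtained with the neural network potential OrbMol v2.

B: Which forms bound the path?

A: From the chair the ring passes to a twist-boat. Retell the forecast first, and then we turn to the calculation.

B: The forecaster started from the bare ring, whose twist-boat and crossing between forms set the baseline, and judged that the substituents changed this only a little. The hydroxyl was seen as small, carrying only slight strain from its syn-axial hydrogens, and losing that strain was counted as a small relief. The amide was thought able to stay pseudo-equatorial in the twist form, adding little penalty. The top of the climb was placed where torsions around C7-C8 and C5-C6 eclipse, a region neither substituent much touches, although the polar carbon-oxygen bond at C9 was suspected of softening it, and the barrier went just under the parent value. In the boat-like end form, the forecaster reasoned, the two groups could lean toward each other across the ring, letting H4 on O4 reach the amide carbonyl oxygen. That gas-phase contact was credited with only part of its worth, as the geometry looked strained, and the end point was placed a moderate step above the start.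

A: Now the calculation. Energies are gas-phase electronic energy, counted from the starting form. The ring faces a climb of 13.1 kcal/mol to the saddle point. The barrier rests on a single initial conformer.

B: The guess of 10.0 kcal/mol for the barrier turned out 3.1 kcal/mol too low. Where does the path end?

A: The second minimum sits 7.3 kcal/mol above the first. The ring leaves that minimum over a return barrier of 5.8 kcal/mol.

B: The guess for the end minus the start, 4.5 kcal/mol, proved 2.8 kcal/mol too low. How does the ring change shape along the way?

A: The total pucker of the ring goes from 0.58 Å in the chair to 0.59 Å in the transition state and to 0.80 Å in the twist-boat. The group joined through C9-O4 turns as well.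

B: What reference lies behind these energies?

A: The potential was fitted to ωB97M-V with def2-TZVPD.

B: What remains open?

A: Other ways out of this chair, and the other chair, were not computed.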